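`C[C:1](=[CH2:3])[CH2:4][S@@:7](C)=[N:5]C(=O)c1ccc(Cl)cc1`

How high is the barrier of this rearrangement, and how much does the number differ from one level of theory to another?

Let us begin at the sulfur. S7 carries a methyl group, a double bond to N5 and the methylene carbon C4. C4 is joined to C1, which bears a methyl group and a double bond to the methylene end C3. N5 carries a carbonyl group with a para-chlorophenyl ring on it. With these labels, the step is drawn as `C[C:1](=[CH2:3])[CH2:4][S@@:7](C)=[N:5]C(=O)c1ccc(Cl)cc1>>C[C:1]([CH2:3][N:5](C(=O)c1ccc(Cl)cc1)[S:7]C)=[CH2:4]`.

The step drawn here, read from left to right, is a [2,3] rearrangement of an allyl sulfilimine to an N-allyl sulfenamide.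

Comparing the two sides, C3-N5 forms and C4-S7 breaks. C1-C4 rises to a double bond, and C3-C1 and N5-S7 each drop to a single bond.

The saddle point and the minima on both sides were optimised at B3LYP-D3(BJ)/def2-SVP. Every other level here is a single point on those geometries. So we have three questions. How high is the barrier at the geometry's own level? What does each single point give? How large is each shift?

The level is B3LYP-D3(BJ)/def2-SVP in the gas phase, the energies are given in electronic energy and a barrier is counted from the reactant at its lowest located minimum, unless something else is named. For this step, the calculation gives a 17.4 kcal/mol barrier in electronic energy above the reactant at its lowest located minimum at B3LYP-D3(BJ)/def2-SVP in the gas phase.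

Now the single points, taken one functional after another. The first yields a 19.8 kcal/mol barrier in electronic energy above the reactant at its lowest located minimum at B3LYP/6-31G(d)//B3LYP-D3(BJ)/def2-SVP in the gas phase. The second has a 20.7 kcal/mol barrier in electronic energy above the reactant at its lowest located minimum at B3LYP-D3(BJ)/def2-TZVP//B3LYP-D3(BJ)/def2-SVP in the gas phase. Next comes a 21.3 kcal/mol barrier in electronic energy above the reactant at its lowest located minimum at PBE0-D3(BJ)/def2-SVP//B3LYP-D3(BJ)/def2-SVP in the gas phase. The fourth single point brings a 27.3 kcal/mol barrier in electronic energy above the reactant at its lowest located minimum at M06-2X/def2-TZVP//B3LYP-D3(BJ)/def2-SVP in the gas phase. The fifth yields a 28.0 kcal/mol barrier in electronic energy above the reactant at its lowest located minimum at ωB97X-D/def2-TZVP//B3LYP-D3(BJ)/def2-SVP in the gas phase.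

What about the energy of the whole step, from reactant to product? The geometry's own level gives a -21.2 kcal/mol reaction energy in electronic energy between the reactant and the product, each at its lowest located minimum at B3LYP-D3(BJ)/def2-SVP in the gas phase. The single points follow in the same order, beginning with a -18.8 kcal/mol reaction energy in electronic energy between the reactant and the product, each at its lowest located minimum at B3LYP/6-31G(d)//B3LYP-D3(BJ)/def2-SVP in the gas phase. The second has a -13.3 kcal/mol reaction energy in electronic energy between the reactant and the product, each at its lowest located minimum at B3LYP-D3(BJ)/def2-TZVP//B3LYP-D3(BJ)/def2-SVP in the gas phase. The third yields a -21.0 kcal/mol reaction energy in electronic energy between the reactant and the product, each at its lowest located minimum at PBE0-D3(BJ)/def2-SVP//B3LYP-D3(BJ)/def2-SVP in the gas phase. The fourth brings a -14.9 kcal/mol reaction energy in electronic energy between the reactant and the product, each at its lowest located minimum at M06-2X/def2-TZVP//B3LYP-D3(BJ)/def2-SVP in the gas phase. The fifth has a -15.0 kcal/mol reaction energy in electronic energy between the reactant and the product, each at its lowest located minimum at ωB97X-D/def2-TZVP//B3LYP-D3(BJ)/def2-SVP in the gas phase.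

That leaves your second question, which we can answer for the barrier, one single point at a time. For the first, from B3LYP-D3(BJ)/def2-SVP to B3LYP/6-31G(d)//B3LYP-D3(BJ)/def2-SVP the barrier, counted from the reactant at its lowest located minimum, rises by 2.4 kcal/mol; both barriers are in electronic energy in the gas phase. For the second, from B3LYP-D3(BJ)/def2-SVP to B3LYP-D3(BJ)/def2-TZVP//B3LYP-D3(BJ)/def2-SVP the barrier, counted from the reactant at its lowest located minimum, rises by 3.3 kcal/mol; both barriers are in electronic energy in the gas phase. For the third, from B3LYP-D3(BJ)/def2-SVP to PBE0-D3(BJ)/def2-SVP//B3LYP-D3(BJ)/def2-SVP the barrier, counted from the reactant at its lowest located minimum, rises by 3.9 kcal/mol; both barriers are in electronic energy in the gas phase. For the fourth, from B3LYP-D3(BJ)/def2-SVP to M06-2X/def2-TZVP//B3LYP-D3(BJ)/def2-SVP the barrier, counted from the reactant at its lowest located minimum, rises by 9.9 kcal/mol; both barriers are in electronic energy in the gas phase. For the fifth, from B3LYP-D3(BJ)/def2-SVP to ωB97X-D/def2-TZVP//B3LYP-D3(BJ)/def2-SVP the barrier, counted from the reactant at its lowest located minimum, rises by 10.6 kcal/mol; both barriers are in electronic energy in the gas phase.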